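Let me begin with what the forecaster could see, and what it could not. It had the two drawn molecules, the list of bonds that change, the method and the medium. It had no energy, no length, no charge from any calculation. I put myself in the same seat and look at the drawings.

The reaction is `C=CC[N+:5](=[CH2:7])[O-:9].N#CC[CH:4]=[CH2:1]>>C=CC[N:5]1[CH2:7][C@H:4](CC#N)[CH2:1][O:9]1`. To fix the names, partner A is `C=CC[N+:5](=[CH2:7])[O-:9]`, which bears N5, C7 and O9, and partner B is `[CH2:1]=[CH:4]CC#N`, which bears C1 and C4. In partner A the nitrogen N5 carries a formal positive charge, O9 a formal negative one, and C7 is a methylene end doubly bonded to N5. An allyl group hangs on N5 and takes no part. In partner B the double bond C4-C1 is terminal. The cyano group is one methylene away from C4. Two bonds form. C7-C4 forms, and O9-C1 forms. The product `C=CC[N:5]1[CH2:7][C@H:4](CC#N)[CH2:1][O:9]1` holds a ring of five atoms as drawn, with the cyanomethyl group on C4.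

Now the forecast, retold briefly. The forecaster reasoned that the cyano group, one methylene removed, would pull only weakly on the double bond. It reasoned that the other molecule, with only an allyl group and two hydrogens, should be just as unactivated. With neither side strongly polarised, the forecaster expected orbital overlap to steer the addition, and it expected both new bonds to be made in one roughly even motion. For the barrier, the forecaster thought of what unactivated pairs of this kind would usually need, and it guessed a value somewhat softened by the modern functional and the dispersion-corrected geometry. The forecaster argued that a ring closure expected to release energy by making two sigma bonds should have its saddle point early. Both forming bonds should then still be long there. The forecaster expected the carbon-carbon contact to be the longer of the two.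

That is the forecast. I turn to the calculation, and I start with geometry. At the saddle point the reacting atoms form a ring of five atoms, in the endo arrangement, and the path runs in one stage. The vibrational analysis shows a single imaginary frequency of 417i cm-1. I take the carbon-carbon contact as my opening question. The optimised structure has C7-C4 at 2.17 Å at the transition state, against C7-C4 at 1.55 Å at the product end of the path. The blind forecast of 2.25 Å for C7-C4 at the transition state is 0.08 Å longer than the calculated value and counts as a hit. Then the carbon-oxygen contact. Here I find O9-C1 at 2.07 Å, and the closed ring has O9-C1 at 1.43 Å at the product end of the path. On this length, the blind forecast of 2.15 Å for O9-C1 at the transition state is 0.08 Å longer than the calculated value and counts as a hit.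

How far have the bonds come? I need a convention for that: charges are IAO charges and bond orders are Wiberg bond orders in the IAO basis, at B3LYP-D3(BJ)/def2-SVP. With it in hand, the bond order of C7-C4 at the transition state, 0.41, and that of O9-C1, 0.38, are about the same. The old bonds can be read in the same way. The computed structure shows a bond order of 1.36 for C7-N5 at the transition state, a bond order of 1.50 for C4-C1 and a bond order of 1.22 for N5-O9. For the pair of new bonds, the two forming bonds have made 40% of their change in bond order on average. As to where the saddle point lies, the blind forecast that the transition state would be early holds: the transition state is early.

Does charge move between the two molecules? In the calculation, partner A has given up 0.03 e of charge at the transition state. I note the orbitals beside that: the gap from the HOMO of partner B to the LUMO of partner A at B3LYP-D3(BJ)/def2-SVP, 7.2 eV, is larger than the gap from the HOMO of partner A to the LUMO of partner B at B3LYP-D3(BJ)/def2-SVP, 5.6 eV.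

Now the energies, and a convention for these too: unless something else is named, an energy here is an electronic energy at ωB97M-V/def2-TZVP on geometries from B3LYP-D3(BJ)/def2-SVP in the gas phase, and a barrier is counted from the separated molecules. What does it cost to bend each molecule into shape? On that point, the electronic distortion energy of partner A at B3LYP-D3(BJ)/def2-SVP in the gas phase, 14.9 kcal/mol, is larger than that of partner B, 11.1 kcal/mol. Set against this cost is an electronic interaction energy of -19.9 kcal/mol between the two distorted partners at the transition state at B3LYP-D3(BJ)/def2-SVP in the gas phase. The whole reaction comes out with a reaction energy of -34.0 kcal/mol in electronic energy between the separate, relaxed molecules of the two sides at ωB97M-V/def2-TZVP//B3LYP-D3(BJ)/def2-SVP in the gas phase.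

The barrier is what remains. I look across the functionals before I commit. The geometry method itself yields a barrier of 6.2 kcal/mol in electronic energy above the separated molecules at B3LYP-D3(BJ)/def2-SVP in the gas phase. A second functional yields a barrier of 10.3 kcal/mol in electronic energy above the separated molecules at M06-2X/6-311+G(d,p)//B3LYP-D3(BJ)/def2-SVP in the gas phase. The value I keep is a barrier of 11.8 kcal/mol in electronic energy above the separated molecules at ωB97M-V/def2-TZVP//B3LYP-D3(BJ)/def2-SVP in the gas phase. The blind forecast of 15.0 kcal/mol for the barrier in electronic energy above the separated molecules at ωB97M-V/def2-TZVP//B3LYP-D3(BJ)/def2-SVP in the gas phase lies 3.2 kcal/mol over the calculated value.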